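Which bonds have to be made and broken in `COC(=O)C[C:3](=[O:7])[Si:9](C)(C)C>>COC(=O)C[C:3][O:7][Si:9](C)(C)C`, and what does the calculation say about the barrier of this step?

Si9-O7 has to be made, and Si9-C3 has to be broken. The step drawn here, read from left to right, is a 1,2-shift of silicon from carbon to oxygen in an acylsilane.

The reactant has three partners on its carbonyl carbon, C3: O7 through a double bond, Si9 through a single bond, and a methylene carbon. That methylene carbon links C3 to a methyl ester group. Si9 bears three methyl groups, and C3 is its fourth partner in the reactant. In the product, O7 is the fourth partner of Si9. O7 stands between C3 and Si9 there, with a single bond to each, and C3-O7 drops to a single bond. C3 has two bonds in the product, one to O7 and one to the methylene carbon, and it bears no hydrogen. As drawn, the product is a neutral carbene centred on C3, an isomer of the reactant. Neither structure carries a formal charge, and neither contains a ring.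

The zero of every barrier is the reactant at its lowest located minimum; the structures are the gas-phase ones throughout, and a solvent model is laid on them in single-point calculations; every barrier here is an electronic energy at B3LYP-D3(BJ)/def2-SVP. The barrier of this step is 39.7 kcal/mol in the gas phase, 40.1 kcal/mol in a conductor-like polarizable continuum model of acetonitrile, and the shift is +0.4 kcal/mol. In the class as counted, 105 steps, eight of ten shifts lie from +0.2 kcal/mol to +1.7 kcal/mol, around a median of +1.0 kcal/mol; this step, itself counted, lies within that span. Should a further step of the class come up, the class's rule gives that step's barrier in the conductor-like model of acetonitrile as the one in the gas phase plus 1.0 kcal/mol; the margin that goes with the estimate is 0.8 kcal/mol (so far does the span reach from its median); the margin takes up the spread of the shift: how near a continuum model comes to a real solvent is another matter; the margin of this class is larger than half of its median shift (0.8 kcal/mol against 1.0 kcal/mol): in eight of ten counted steps the barrier shifts the same way, by +0.2 kcal/mol at one end and +1.7 kcal/mol at the other. For the step at hand, 39.7 kcal/mol plus 1.0 kcal/mol gives 40.7 kcal/mol; computed in the conductor-like model of acetonitrile, the barrier is 40.1 kcal/mol, and that leaves 0.6 kcal/mol, inside the margin; had nothing been added, only 0.4 kcal/mol would lie between the two: this step is served better without the rule. On the same geometries the more reliable ωB97M-V/def2-TZVP gives this step a gas-phase barrier of 32.0 kcal/mol.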